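Let us start with what is drawn. The diene is `CC[C:4]1=[CH:1][CH:6]=[CH:5]C1`, a five-membered ring with an ethyl group on C4 and only hydrogen on C1, C6 and C5. Its partner is `O=C[CH:8]=[CH2:2]`, where C8 carries the aldehyde group and C2 is a bare methylene end. The product `CC[C@:4]12C[C@H:5]([CH:6]=[CH:1]1)[C@@H:8](C=O)[CH2:2]2` tells us which ends meet. C4-C2 forms and C5-C8 forms. C1-C6 rises to a double bond, while C4-C1, C6-C5 and C2-C8 each drop to a single bond. The reacting atoms make a ring of six at the transition state, which is exo, with the aldehyde partner s-cis.

What would one say about the height of the climb with the structures alone? The forecaster reasoned that the ethyl group pushes electron density into the diene and that the aldehyde pulls it out of the alkene. It thought that this pairing of ends was electronically the weaker one, but expected it to be the easier one in space, since the smallest carbon builds the quaternary centre. The forecaster judged that these two effects would about cancel, and it reasoned that the exo approach should cost a little extra. It expected no penalty from the s-cis form. For the reaction energy, the forecaster argued that two pi bonds would be traded for two sigma bonds, and it thought that the lost conjugation of the aldehyde partner and the ethyl group at a bridgehead should take something away.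

Now we need a convention for energies: what follows is electronic energy at ωB97M-V/def2-TZVP on geometries from B3LYP-D3(BJ)/def2-SVP in the gas phase wherever nothing else is named, with each barrier counted from the separated molecules. For this saddle point we then write on the board a barrier of 12.7 kcal/mol in electronic energy above the separated molecules at ωB97M-V/def2-TZVP//B3LYP-D3(BJ)/def2-SVP in the gas phase. On the height of the climb, the blind forecast of 16.0 kcal/mol for the barrier in electronic energy above the separated molecules at ωB97M-V/def2-TZVP//B3LYP-D3(BJ)/def2-SVP in the gas phase came out 3.3 kcal/mol too high. The other side of the step comes with a reaction energy of -29.0 kcal/mol in electronic energy between the separate, relaxed molecules of the two sides at ωB97M-V/def2-TZVP//B3LYP-D3(BJ)/def2-SVP in the gas phase. The blind forecast of -29.0 kcal/mol for the reaction energy in electronic energy between the separate, relaxed molecules of the two sides at ωB97M-V/def2-TZVP//B3LYP-D3(BJ)/def2-SVP in the gas phase came out exactly right, which counts as a hit.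

That was one zero. If we let the two partners meet and count from there, the same saddle point stands at a barrier of 15.4 kcal/mol in electronic energy above the complex of the two partners at ωB97M-V/def2-TZVP//B3LYP-D3(BJ)/def2-SVP in the gas phase. At the level of the geometries themselves, counted from the complex of the two partners the barrier in electronic energy at B3LYP-D3(BJ)/def2-SVP in the gas phase is 5.2 kcal/mol higher than counted from the separated molecules. Keep basis-set superposition in mind: with a double-zeta basis, partners that sit close use each other's basis functions, so the complex and the saddle point both come out a few kcal/mol too low relative to the separated molecules.

Next we change the level and leave the geometries alone: keeping the structures of the saddle point and of the minima on both sides as B3LYP-D3(BJ)/def2-SVP gave them, the barrier in electronic energy above the separated molecules in the gas phase is 6.4 kcal/mol at B3LYP-D3(BJ)/def2-SVP, 10.7 kcal/mol at B3LYP-D3(BJ)/def2-TZVP, 8.6 kcal/mol at M06-2X/6-31G(d) and 12.7 kcal/mol at ωB97M-V/def2-TZVP. Against the geometry's own level, in electronic energy in the gas phase, the change from B3LYP-D3(BJ)/def2-SVP to B3LYP-D3(BJ)/def2-TZVP//B3LYP-D3(BJ)/def2-SVP raises the barrier, counted from the separated molecules, by 4.3 kcal/mol. Likewise, in electronic energy in the gas phase, the change from B3LYP-D3(BJ)/def2-SVP to M06-2X/6-31G(d)//B3LYP-D3(BJ)/def2-SVP raises the barrier, counted from the separated molecules, by 2.2 kcal/mol.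

The medium comes at the end. For toluene, going from the gas phase to a conductor-like polarizable continuum model of toluene at B3LYP-D3(BJ)/def2-SVP, in electronic energy, moves the barrier, counted from the separated molecules, by 0.5 kcal/mol, which counts as about the same, and going from the gas phase to the SMD (solvation model based on density) continuum model of toluene at B3LYP-D3(BJ)/def2-SVP, in electronic energy, raises the barrier, counted from the separated molecules, by 1.5 kcal/mol. For acetonitrile, going from the gas phase to a conductor-like polarizable continuum model of acetonitrile at B3LYP-D3(BJ)/def2-SVP, in electronic energy, moves the barrier, counted from the separated molecules, by 0.8 kcal/mol, which counts as about the same, and going from the gas phase to the SMD (solvation model based on density) continuum model of acetonitrile at B3LYP-D3(BJ)/def2-SVP, in electronic energy, raises the barrier, counted from the separated molecules, by 1.6 kcal/mol.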